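Question: for the loss of ammonia from `C=CNC(C)(C)N`, how high is the barrier at each of three levels of theory when one set of optimised structures is kept throughout?

Answer. The bonds come first, read from the labelled reaction `C=[CH:1][NH:8][C:3](C)(C)[NH2:6]>>C=[C-:1][NH+:8]=[C:3](C)C.[NH3:6]`. N6-H1 forms. C1-H1 breaks, and C3-N6 breaks as well. C3-N8, drawn single in the reactant and double in the product, gains double-bond character. In words: H1 sits on the vinyl carbon C1, which is bonded to N8. N8 is bonded to C3, the carbon that carries two methyl groups and the amino nitrogen N6. The hydrogen passes from C1 to N6, and N6 leaves C3 with it as ammonia, `N`. What remains is `C=[C-:1][NH+:8]=[C:3](C)C`, drawn with a negative formal charge on C1 and a positive formal charge on N8.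

The saddle point of this step and the minima on both sides of it were optimised at B3LYP-D3(BJ)/def2-SVP in the gas phase. The two other levels are single points on those structures. Two things are open. What does each change of level do to the barrier? What does the barrier come to at each level?

A convention is needed at this point: what follows is electronic energy at B3LYP-D3(BJ)/def2-SVP in the gas phase wherever nothing else is named, with each barrier counted from the minimum at the reactant end of the path.

The shifts are taken one level after the other. According to the calculation, going from B3LYP-D3(BJ)/def2-SVP to M06-2X/def2-TZVP//B3LYP-D3(BJ)/def2-SVP, in electronic energy in the gas phase, raises the barrier, counted from the minimum at the reactant end of the path, by 3.3 kcal/mol. For the second single-point level, going from B3LYP-D3(BJ)/def2-SVP to ωB97M-V/def2-TZVP//B3LYP-D3(BJ)/def2-SVP, in electronic energy in the gas phase, raises the barrier, counted from the minimum at the reactant end of the path, by 2.2 kcal/mol.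

Now the barriers themselves, in the same order of levels: keeping the structures of the saddle point and of the minima on both sides as B3LYP-D3(BJ)/def2-SVP gave them, the barrier in electronic energy above the minimum at the reactant end of the path in the gas phase is 67.6 kcal/mol at B3LYP-D3(BJ)/def2-SVP, 70.8 kcal/mol at M06-2X/def2-TZVP and 69.8 kcal/mol at ωB97M-V/def2-TZVP.

The reaction energies are given separately, again level by level. The geometry's own level yields a reaction energy in electronic energy between the minima at the two ends of the path at B3LYP-D3(BJ)/def2-SVP in the gas phase that comes to 54.6 kcal/mol. Next stands a reaction energy in electronic energy between the minima at the two ends of the path at M06-2X/def2-TZVP//B3LYP-D3(BJ)/def2-SVP in the gas phase that comes to 55.8 kcal/mol. The third entry is a reaction energy in electronic energy between the minima at the two ends of the path at ωB97M-V/def2-TZVP//B3LYP-D3(BJ)/def2-SVP in the gas phase that comes to 56.0 kcal/mol.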